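`Cl[C:5]#[N+:8][O-:3].O=C1CC[CH:7]=[C:9]1Br`

Chlorine is the sole substituent on C5 of the nitrile oxide `Cl[C:5]#[N+:8][O-:3]`, and C5 is linked through N8 to O3; the drawing places a formal positive charge on N8 and a formal negative charge on O3. In the cyclopentenone `O=C1CC[CH:7]=[C:9]1Br`, C9 bears a bromine atom and stands next to the carbonyl carbon. Its partner in the ring double bond, C7, bears one hydrogen and is joined to a ring methylene group. The ring of this molecule has five atoms as drawn: the carbonyl carbon, two methylene carbons, C7 and C9. The reaction is written as `Cl[C:5]#[N+:8][O-:3].O=C1CC[CH:7]=[C:9]1Br>>O=C1CC[C@@H:7]2[O:3][N:8]=[C:5](Cl)[C@:9]12Br`. Two bonds form in it: C5-C9 forms between the chlorine-bearing carbon and the bromine-bearing carbon, and O3-C7 forms between the oxygen and the hydrogen-bearing alkene carbon. C9-C7 drops to a single bond, while C5-N8 is drawn as a triple bond in the reactant and as a double bond in the product. These drawings define the two ends of the change; the path between them is a matter for the calculation. The product `O=C1CC[C@@H:7]2[O:3][N:8]=[C:5](Cl)[C@:9]12Br` is a fused bicycle and carries no formal charges. The carbocycle, now saturated at C7 and C9, shares those two carbons with a new five-membered ring made up of C7, O3, N8, C5 and C9. Chlorine remains on C5, which is doubly bonded to N8 in the new ring. Bromine remains on C9, a ring-fusion carbon bonded to the carbonyl carbon, C5 and C7. C7, the other ring-fusion carbon, keeps its hydrogen and its methylene neighbour and now also carries O3. The ketone group stands beside C9 in the product, as it did in the reactant, and both ring-fusion carbons are drawn with a defined configuration.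

34 reactions that we have computed ourselves make up a card of this reaction's class: each, as drawn, a 1,3-dipolar cycloaddition of a nitrile oxide to an alkene, each with a path that joins its two ends; all of them pair a nitrile oxide with a cyclic enone, come from parent structures in which the group on the nitrile oxide's carbon and the group on the double-bond carbon beside the carbonyl carbon of the cyclopentenone are varied, and have 10 to 12 non-hydrogen atoms in all. The level is ωB97M-V/def2-TZVP//B3LYP-D3(BJ)/def2-SVP in the gas phase, the energies are electronic, and a barrier counts from the separated molecules. From 8.8 kcal/mol to 15.0 kcal/mol run the middle eight tenths of the card's barriers; the median of all is 12.2 kcal/mol. Tried on its own members, each left out in turn, the median of the others misses the calculated barrier by 2.3 kcal/mol on the mean; 41% of these estimates lie within two kcal/mol. The card's estimate for this reaction, made without it, comes to 12.3 kcal/mol. The barrier from the calculation itself is 8.5 kcal/mol. Against the card's middle eight tenths this barrier lies under the span's lower end. The estimate is 3.8 kcal/mol too high; this miss is larger than the card's mean error, 2.3 kcal/mol. At the saddle point, C5-C9: between 2.11 Å and 2.26 Å in eight of ten of the card's reactions, 2.21 Å by the card's estimate, 2.26 Å in the calculation; O3-C7: between 2.16 Å and 2.56 Å in eight of ten of the card's reactions, 2.31 Å by the card's estimate, 2.24 Å in the calculation. The saddle point is early, judged by how far the bond changes have come.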